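A: The problem as it is set. Given is the reaction `[H]/N=[C:2](/C)[C:8](=O)/[CH:9]=[CH:7]/N>>[H]/N=[C:2](/C)[C@@H:7](N)[CH:9]=[C:8]=O`, a single molecule on each side. Wanted are the barrier and the reaction energy. On the convention: energies are given in electronic energy at B3LYP-D3/TZVP in the gas phase, unless something else is named, and a barrier is counted from the reactant as the data set optimised it on its own.
The energies are the RGD1 data set's own, at B3LYP-D3/TZVP; the set assigned the saddle point to this reaction with a trained classifier and reports no path followed from it at a DFT level; bond orders and charges are ours, at B3LYP-D3(BJ)/def2-SVP on the data set's geometries.

B: Which bonds have to change, read off the drawings alone?

A: In the reactant C2 carries the imine nitrogen and a methyl group and is bonded to the carbonyl carbon C8. C8 is bonded to C9, and C9 is doubly bonded to C7, which carries the amino group. In the product C2 sits on C7. So C8-C2 breaks and C2-C7 forms. C8-C9 rises to a double bond, which makes C8 the middle carbon of a ketene, and C9-C7 drops to a single bond. C7 is a saturated stereocentre in the product.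

B: Then the reacting atoms are C2, C8, C9 and C7. What kind of transition state does that make?

A: A ring of four atoms, with C2 held between C8 and C7.

B: What would one guess for it without a computer?

A: The forecaster reasoned that the migrating carbon would have to bridge both ends at once with poor overlap. It reasoned that the bond to be given up is an ordinary single bond between carbons, so the shift should be intrinsically difficult. The forecaster thought the imine nitrogen and the ketene oxygen could lend some polar help, but it judged that this help would count for little. The forecaster argued that conjugation would be lost, so the product should lie above the reactant. From that it expected both partial bonds to be long at the saddle point, and the forming one was expected to be somewhat longer than the breaking one. For the barrier it expected a high value of the kind it linked with forbidden-like four-centre shifts.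

B: Take the geometry before the energies. How long are the two partial bonds?

A: The calculation gives lengths of 2.16 Å for C2-C7 and 2.01 Å for C8-C2 at the transition state. On the forming bond, the forecast of 2.18 Å for C2-C7 came out 0.02 Å too long, which counts as a hit. On the breaking bond, the forecast of 2.05 Å for C8-C2 came out 0.04 Å too long, which counts as a hit.

B: And what do the bond orders say of the four-membered ring?

A: A word on terms: by bond order is meant the Wiberg bond order in the IAO basis, by charge the IAO charge, at B3LYP-D3(BJ)/def2-SVP on the data set's geometries. The calculation gives C2-C7 with a bond order of 0.35 at the transition state and C8-C2 with a bond order of 0.40. The other two ring bonds appear as C8-C9 with a bond order of 1.52 and C9-C7 with a bond order of 1.09. On how far each partial bond has come: C2-C7 stands at 36% of its change in bond order, and C8-C2 stands at 57% of its change in bond order. On where the saddle point stands: this is a central transition state.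

B: Does polar character show on the ring carbons?

A: The calculation puts a charge of 0.05 e on C2 at the transition state, a charge of 0.35 e on C8 and a charge of 0.08 e on C7.

B: Now the height. What does the climb come to?

A: The calculation gives a 67.2 kcal/mol barrier in electronic energy at B3LYP-D3/TZVP in the gas phase (above the reactant as the data set optimised it on its own). On the height: the blind forecast of 46.0 kcal/mol for the barrier in electronic energy at B3LYP-D3/TZVP in the gas phase (above the reactant as the data set optimised it on its own) came out 21.2 kcal/mol too low.

B: And the two sides against each other?

A: For that the calculation gives a reaction energy of 18.8 kcal/mol in electronic energy at B3LYP-D3/TZVP in the gas phase (between the molecules of the two sides, each as the data set optimised it on its own). For the back reaction it gives a reverse barrier of 48.5 kcal/mol in electronic energy at B3LYP-D3/TZVP in the gas phase (above the product as the data set optimised it on its own).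

In short: a barrier of 67.2 kcal/mol in electronic energy at B3LYP-D3/TZVP in the gas phase (above the reactant as the data set optimised it on its own); a reaction energy of 18.8 kcal/mol in electronic energy at B3LYP-D3/TZVP in the gas phase (between the molecules of the two sides, each as the data set optimised it on its own).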